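`COC(=O)[C:9]1=[C:8](c2cccc(C#N)c2)[C@@H:1]2O[C@H:2]1[CH:7]=[CH:4]2`

Notes to self, starting with what sits where. C9 carries the methyl ester group. C8, joined to C9 by a double bond, carries a cyanophenyl ring with the cyano group meta to the point of attachment. Each of these two carbons is bonded to a bridgehead: C8 to C1, and C9 to C2. C1 and C2 each carry one hydrogen and share the bridging oxygen, and on the other side they are linked through the double bond C4-C7.

The reaction as drawn: `COC(=O)[C:9]1=[C:8](c2cccc(C#N)c2)[C@@H:1]2O[C@H:2]1[CH:7]=[CH:4]2>>COC(=O)[C:9]#[C:8]c1cccc(C#N)c1.o1[cH:1][cH:4][cH:7][cH:2]1`. Reading across, C1-C8 and C2-C9 break, so two bonds go. C9-C8 becomes the triple bond of the alkyne, which keeps the ester group and the aryl ring. C1-C4 and C7-C2 gain double-bond character and C4-C7 drops to a single bond, which leaves a furan ring closed through the oxygen.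

As drawn, from left to right, this step is a retro-Diels-Alder loss of an alkyne from a 7-oxanorbornadiene to a furan.

From the structures alone, the forecaster reasoned that two sigma bonds would be traded for two pi bonds plus the stabilization of the furan ring. It expected that trade to be a net cost in electronic energy. The forecaster thought the conjugation of the new alkyne would trim that cost, and it still expected the step to end uphill. For the barrier, the forecaster mistakenly reasoned that the weak ring stabilization of furan would leave the adduct fragile, when it is the regaining of that stabilization, not its weakness, that helps a furan adduct come apart.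

Conventions first: what follows is electronic energy at ωB97M-V/def2-TZVP on geometries from B3LYP-D3(BJ)/def2-SVP in the gas phase wherever nothing else is named, with each barrier counted from the reactant at its lowest located minimum. Over the saddle point the calculation finds a barrier in electronic energy above the reactant at its lowest located minimum at ωB97M-V/def2-TZVP//B3LYP-D3(BJ)/def2-SVP in the gas phase that comes to 41.3 kcal/mol. The blind forecast of 29.0 kcal/mol for the barrier in electronic energy above the reactant at its lowest located minimum at ωB97M-V/def2-TZVP//B3LYP-D3(BJ)/def2-SVP in the gas phase came out 12.3 kcal/mol too low.

Now the same geometries under other functionals and basis sets. With the saddle point and the minima on both sides kept as optimised at B3LYP-D3(BJ)/def2-SVP, the barrier in electronic energy above the reactant at its lowest located minimum in the gas phase comes to 35.3 kcal/mol at B3LYP-D3(BJ)/def2-SVP, 33.6 kcal/mol at B3LYP-D3(BJ)/def2-TZVP, 37.9 kcal/mol at M06-2X/6-311+G(d,p) and 41.3 kcal/mol at ωB97M-V/def2-TZVP. Two shifts go in my notes. In electronic energy in the gas phase, the change from B3LYP-D3(BJ)/def2-SVP to B3LYP-D3(BJ)/def2-TZVP//B3LYP-D3(BJ)/def2-SVP lowers the barrier, counted from the reactant at its lowest located minimum, by 1.7 kcal/mol. Also worth writing down: in electronic energy in the gas phase, the change from B3LYP-D3(BJ)/def2-SVP to M06-2X/6-311+G(d,p)//B3LYP-D3(BJ)/def2-SVP raises the barrier, counted from the reactant at its lowest located minimum, by 2.6 kcal/mol.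

Solvent comes last. Going from the gas phase to a conductor-like polarizable continuum model of acetonitrile at B3LYP-D3(BJ)/def2-SVP, in electronic energy, moves the barrier, counted from the reactant at its lowest located minimum, by 0.2 kcal/mol, which counts as about the same. Next to that, going from the gas phase to the SMD (solvation model based on density) continuum model of acetonitrile at B3LYP-D3(BJ)/def2-SVP, in electronic energy, moves the barrier, counted from the reactant at its lowest located minimum, by 0.9 kcal/mol, which counts as about the same. Then the second solvent: going from the gas phase to a conductor-like polarizable continuum model of toluene at B3LYP-D3(BJ)/def2-SVP, in electronic energy, moves the barrier, counted from the reactant at its lowest located minimum, by 0.1 kcal/mol, which counts as about the same. Its other model: going from the gas phase to the SMD (solvation model based on density) continuum model of toluene at B3LYP-D3(BJ)/def2-SVP, in electronic energy, moves the barrier, counted from the reactant at its lowest located minimum, by 0.7 kcal/mol, which counts as about the same.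

That leaves where the step leads. The step carries a 14.3 kcal/mol reaction energy in electronic energy between the minima at the two ends of the path at ωB97M-V/def2-TZVP//B3LYP-D3(BJ)/def2-SVP in the gas phase. The calculation also has an 11.2 kcal/mol reaction energy in electronic energy between the minima at the two ends of the path at B3LYP-D3(BJ)/def2-SVP in the gas phase. Last comes a 20.4 kcal/mol reaction energy in electronic energy between the separate, relaxed molecules of the two sides at ωB97M-V/def2-TZVP//B3LYP-D3(BJ)/def2-SVP in the gas phase. The blind forecast of 9.0 kcal/mol for the reaction energy in electronic energy between the separate, relaxed molecules of the two sides at ωB97M-V/def2-TZVP//B3LYP-D3(BJ)/def2-SVP in the gas phase came out 11.4 kcal/mol too low.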